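Start with what you can read off the drawing: `FC(F)(F)/[CH:6]=[CH:3]/[CH:5]=[CH2:4].c1cc(C[CH:7]=[O:1])co1>>FC(F)(F)[C@@H:6]1[CH:3]=[CH:5][CH2:4][O:1][C@@H:7]1Cc1ccoc1`. Which groups sit on the atoms that react? Look at the chain of four carbons: C6 carries the trifluoromethyl group, and C4 at the other end is a plain methylene end. C3 and C5 lie between them and carry only hydrogen. Now the second molecule. C7 is the aldehyde carbon, double-bonded to O1, and it carries one hydrogen and a methylene link to a furan ring.

What has to change? C6-C7 forms and C4-O1 forms, and these two new bonds close a six-membered ring that holds one oxygen. C7-O1 drops to a single bond, and so do C6-C3 and C5-C4, while C3-C5 rises to a double bond. The trifluoromethyl group stays on C6.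

As drawn, from left to right, this step is a hetero-Diels-Alder reaction of a diene with a heterodienophile.

So what do you want to know? How high is the barrier, what is the reaction energy, and how far do those numbers differ from level to level?

The saddle point and the minima on both sides were optimised at B3LYP-D3(BJ)/def2-SVP. At this endo saddle point, the reacting atoms form a ring of six atoms. Here the level is B3LYP-D3(BJ)/def2-SVP in the gas phase, energies are told in electronic energy and a barrier is measured from the separated molecules, save where something else is named. How high is the barrier, then? The calculation finds a barrier of 16.7 kcal/mol in electronic energy above the separated molecules at B3LYP-D3(BJ)/def2-SVP in the gas phase. And the step as a whole? For that you get a reaction energy of -25.8 kcal/mol in electronic energy between the separate, relaxed molecules of the two sides at B3LYP-D3(BJ)/def2-SVP in the gas phase.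

Now keep those geometries and take a single point on them. What is the barrier now? You read a barrier of 15.4 kcal/mol in electronic energy above the separated molecules at PBE0-D3(BJ)/def2-SVP//B3LYP-D3(BJ)/def2-SVP in the gas phase. The two sides of the reaction are then separated by a reaction energy of -34.1 kcal/mol in electronic energy between the separate, relaxed molecules of the two sides at PBE0-D3(BJ)/def2-SVP//B3LYP-D3(BJ)/def2-SVP in the gas phase. How large is the shift? From B3LYP-D3(BJ)/def2-SVP to PBE0-D3(BJ)/def2-SVP//B3LYP-D3(BJ)/def2-SVP the barrier, counted from the separated molecules, falls by 1.3 kcal/mol; both barriers are in electronic energy in the gas phase.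

One more single point remains. Here the saddle point stands at a barrier of 20.1 kcal/mol in electronic energy above the separated molecules at ωB97X-D/def2-SVP//B3LYP-D3(BJ)/def2-SVP in the gas phase. For the whole step, this single point yields a reaction energy of -32.0 kcal/mol in electronic energy between the separate, relaxed molecules of the two sides at ωB97X-D/def2-SVP//B3LYP-D3(BJ)/def2-SVP in the gas phase. And the shift this time? From B3LYP-D3(BJ)/def2-SVP to ωB97X-D/def2-SVP//B3LYP-D3(BJ)/def2-SVP the barrier, counted from the separated molecules, rises by 3.4 kcal/mol; both barriers are in electronic energy in the gas phase.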